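`c1coc(/[CH:4]=[CH:6]\[CH2:8][O:2][C:1]#[N:9])c1>>c1coc([C@@H:4]([N:9]=[C:1]=[O:2])[CH:6]=[CH2:8])c1`

`CC(C)O/[CH:4]=[CH:6]\[CH2:8][O:2][C:1]#[N:9]>>CC(C)O[C@@H:4]([CH:6]=[CH2:8])[N:9]=[C:1]=[O:2]`

Taken from left to right as drawn, the one reaction is a [3,3]-sigmatropic rearrangement of an allylic cyanate or thiocyanate to an isocyanate or isothiocyanate and so is the other.

Both reactions have the same labelled core, the atoms C4, C6, C8, O2, C1 and N9, and the same bond changes among them. On the left-hand side of each stands an open-chain cyanate: the cyano group, C1 with its triple bond to N9, is bonded to O2, O2 to the methylene carbon C8, and C8 to C6, which carries a double bond to C4. On the right-hand side of each stands an isocyanate with a terminal alkene. The right-hand side has the new bond N9-C4, and the bond O2-C8 is gone. C6-C4 drops to a single bond, and C8-C6 rises to a double bond. C1-O2 rises to a double bond, and N9-C1 is a double bond in place of a triple bond. The one group changed is the group on C4: the 2-furyl member has a furan ring there, joined through a ring carbon, and the isopropoxy member has an isopropoxy group, joined through its oxygen. On the left-hand side this group stands on C4 as an alkene carbon; on the right-hand side it stands on C4 beside N9, so on each side it is bonded directly to an atom whose bonds change.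

The four reaction energies are electronic energies, computed for the gas phase; which member has the lower, that is the more negative, reaction energy is said only for differences above 1.0 kcal/mol; right-hand side less left-hand side, taken between the reactant and the product, each at its lowest located minimum: that is either member's reaction energy; the same structures, those optimised at B3LYP-D3(BJ)/def2-SVP, are used at both levels.

The 2-furyl member has a reaction energy of -23.3 kcal/mol at B3LYP-D3(BJ)/def2-SVP, the isopropoxy member one of -25.0 kcal/mol; the difference comes to 1.7 kcal/mol, and the lower value belongs to the isopropoxy member.

At ωB97M-V/def2-TZVP, -23.3 kcal/mol is computed as the reaction energy of the 2-furyl member, -23.0 kcal/mol as that of the isopropoxy member: a difference of 0.3 kcal/mol, too close to call.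

The difference, the isopropoxy member's reaction energy less the 2-furyl member's, is itself a reaction energy: that of a formal exchange, the isopropoxy member's reaction run forwards and the 2-furyl member's run backwards.

On going from B3LYP-D3(BJ)/def2-SVP to ωB97M-V/def2-TZVP the reaction energy of the 2-furyl member shifts by 0.0 kcal/mol, the one of the isopropoxy member by +2.0 kcal/mol; with its sign, the difference is -1.7 kcal/mol before and +0.3 kcal/mol after the change, 2.0 kcal/mol apart.

The count for this class covers 206 pairs built from 148 reactions: a pair's difference changes by a median of 0.5 kcal/mol, against 4.2 kcal/mol for a reaction energy alone, both as sizes; in eight pairs out of ten the change is 1.3 kcal/mol or less; a lower member can be named at B3LYP-D3(BJ)/def2-SVP in 152 pairs: at ωB97M-V/def2-TZVP the same member is lower in 146, the other in none, and the call is too close in 6; that count includes this pair.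

If the pair is a new one of this class, the difference at ωB97M-V/def2-TZVP can be put equal to the one at B3LYP-D3(BJ)/def2-SVP, a rule that is off by 1.3 kcal/mol or less eight times out of ten; the ranking is kept in 146 of 152 ranked pairs; one reaction energy alone shifts by 4.2 kcal/mol in the median, at least double the 0.5 kcal/mol of a difference; the accuracy of either level is not what these counts test.

The rule, applied to this pair, misses by 2.0 kcal/mol, outside the 1.3 kcal/mol allowed; the ranking that can be given at B3LYP-D3(BJ)/def2-SVP, with the isopropoxy member lower, is too close to call at ωB97M-V/def2-TZVP.

How often such an estimate holds was counted on some computed cases of the class; for further cases it may hold less often.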